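What can be read off the drawings before anything is computed? The ethyl member is `CC[N:2]=[N+:9]=[N-:8].C[C:1](C(=O)C(F)(F)F)=[CH2:6]>>CC[N:2]1[N:9]=[N:8][C@:1](C)(C(=O)C(F)(F)F)[CH2:6]1`. Its azide carries the ethyl group on N2, and the terminal nitrogen N8 bonds to C1, the alkene carbon that bears a methyl group and the trifluoroacetyl group. C6 is the bare methylene end. N2-C6 and N8-C1 form, and the product has a five-membered ring. The vinyl member starts from `C=C[N:2]=[N+:9]=[N-:8]` and the same alkene, `C=C(C)C(=O)C(F)(F)F`. The one change sits on N2, an atom that gains a bond: a vinyl group stands where the ethyl group stood.

What should that change do? From the structures one would expect the barrier to depend mainly on the height of the azide's filled orbital. The forecaster reasoned that the alkene would supply the empty orbital and the azide the filled one. An ethyl group on N2 would raise that filled orbital slightly. A vinyl group on N2 should conjugate with the lone pair there, and the forecaster mistakenly took this to lower that orbital, though such conjugation in fact raises the highest filled orbital. That conjugation should also stabilise the separated azide, and it would be partly lost as N2 rehybridises on the way to the transition state. The forecaster expected the ethyl azide to react with the lower barrier, and it guessed a size for the gap.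

What follows is electronic energy at ωB97M-V/def2-TZVP on geometries from B3LYP-D3(BJ)/def2-SVP in the gas phase wherever nothing else is named, with each barrier counted from the separated molecules. On direction: the blind forecast that the ethyl member would have the lower barrier holds: the barrier in electronic energy above the separated molecules at ωB97M-V/def2-TZVP//B3LYP-D3(BJ)/def2-SVP in the gas phase for the vinyl member, 16.7 kcal/mol, is higher than that for the ethyl member, 14.4 kcal/mol. The blind forecast of 2.0 kcal/mol for the gap by which the ethyl member would lie below the other, both barriers taken in electronic energy above the separated molecules at ωB97M-V/def2-TZVP//B3LYP-D3(BJ)/def2-SVP in the gas phase, came out 0.3 kcal/mol too small, which counts as a hit. With ethyl in place of vinyl on N2, the barrier in electronic energy above the separated molecules at ωB97M-V/def2-TZVP//B3LYP-D3(BJ)/def2-SVP in the gas phase of the ethyl member lies 2.3 kcal/mol below that of the vinyl member.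

What has to be known next is what each transition state looks like. By bond order is meant the Wiberg bond order in the IAO basis, at B3LYP-D3(BJ)/def2-SVP. The change sits on N2. The bond to ask about next is N2-C6. The two members are about the same in the N2-C6 distance and the mean share of their change in bond order that the two forming bonds have made, all at the transition state. What of the other new bond, N8-C1? N8-C1 at the transition state of the vinyl member, 2.28 Å, is shorter than that bond at the transition state of the ethyl member, 2.33 Å. Within each member the two distances can be set side by side: N2-C6 at the transition state of the vinyl member, 2.02 Å, is shorter than N8-C1, 2.28 Å, and N8-C1 at the transition state of the ethyl member, 2.33 Å, is longer than N2-C6, 2.00 Å.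

How evenly do the two bonds change? The calculation has a synchronicity of 0.83 at the transition state of the vinyl member and a synchronicity of 0.78 at the transition state of the ethyl member. Where on the path does the saddle point stand? The transition state is early in both members. And where does the step end? The reaction energy in electronic energy between the separate, relaxed molecules of the two sides at ωB97M-V/def2-TZVP//B3LYP-D3(BJ)/def2-SVP in the gas phase for the vinyl member, -28.7 kcal/mol, is lower than that for the ethyl member, -26.9 kcal/mol.

One question remains: what do the two barriers look like with the method that supplied the geometries? The barrier in electronic energy above the separated molecules at B3LYP-D3(BJ)/def2-SVP in the gas phase for the ethyl member, 7.7 kcal/mol, is lower than that for the vinyl member, 10.3 kcal/mol.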